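Notes on this step: `c1c(C(=O)Nc2ccc(C(=O)NCN[c:1]3ccc([cH:8][cH:6]3)S(=O)(N)=O)cc2)cccn1.[CH3:5]>>NS(C1C=C[C:1](NCNC(=O)c2ccc(cc2)NC(=O)c2cccnc2)[C@H:6]([CH:8]=1)[CH3:5])(=O)=O`.

The forecaster pictured the ring turning into a cyclohexadienyl radical, with C6 becoming tetrahedral. It reasoned that the new carbon-carbon bond would outweigh what the ring gave up, so the transition state should be early.

As drawn, the step is an addition of a small carbon radical to a carbon of a six-membered aromatic ring. As drawn, C6 is a ring carbon bearing hydrogen, bonded to C1 and C8. C1 carries the nitrogen of the long side chain, and the sulfonamide sits on the ring carbon para to C1. In the product, C6 bears the methyl carbon C5, and C6-C1 and C8-C6 are drawn as single bonds.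

The forecaster expected the unpaired electron to sit mainly on C1, C8 and the ring carbon para to C6. It reasoned that the nitrogen lone pair on C1 should stabilise the developing radical. That should bring the barrier slightly below the one for plain benzene. The forecaster expected the sulfonyl group to act mainly through a small polar effect, making the ring slightly more receptive to the mildly nucleophilic methyl radical. The forecaster argued that dispersion attraction to this large molecule would trim the barrier as well. For the geometry, the forecaster expected the forming C6-C5 distance to stay long at an early transition state. It should sit above a normal single bond, close to the usual value for methyl addition to such rings.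

The origin of both energies and geometries is OrbMol v2, which is a neural network potential. For everything below, the measure is gas-phase electronic energy, from the separate molecules.

How high is the climb onto C6? The computation shows a 6.0 kcal/mol barrier. The blind guess of 7.5 kcal/mol for the barrier turned out 1.5 kcal/mol too high. Over the whole step, the energy balance is a reaction energy of -19.4 kcal/mol between the separate, relaxed molecules of both sides. The path started from one starting conformer.

Now the geometry, beginning with the two ring bonds at C6. The reactant side has C6-C1 measuring 1.40 Å at the reactant end of the path and C8-C6 measuring 1.38 Å in the path's first minimum. Next come C6-C1 measuring 1.43 Å at the saddle and C8-C6 measuring 1.41 Å at the transition state. Then the computed structures give C6-C1 at 1.51 Å at the path's end and C8-C6 measuring 1.50 Å at the end of the path, along with a C6-C5 length of 1.55 Å in the path's last minimum.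

For the forming bond, the number to note is C6-C5 measuring 2.19 Å in the transition structure. The forecast of 2.27 Å for C6-C5 came out 0.08 Å too long. The potential approximates ωB97M-V/def2-TZVPD. The energy of the separated reactants was raised by four tenths of a kcal/mol, to agree with DFT on similar steps.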